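The question: how high is the barrier of the step `CC(C)(C)[C@@H:4]1[CH2:6][C@H:3]2[CH:8]=[CH:1][C@@H:5]1[CH:2]=[CH:11]2>>CC(C)(C)[CH:4]=[CH2:6].[cH:3]1[cH:8][cH:1][cH:5][cH:2][cH:11]1` at each level of theory applied to its structures, and what shift separates each number from the one at the level of the geometry?

C3-C6 and C5-C4 have to break, and no bond has to be made between atoms that are unbonded in the reactant. C4-C6 rises to a double bond. In the reactant, C3 and C5 are the two bridgeheads of a bicyclic skeleton, joined by three two-carbon bridges: C6 and C4, with the tert-butyl group on C4; C8 and C1; C11 and C2. The bridges C8-C1 and C2-C11 are each drawn as a double bond. With both breaking bonds gone, C3, C8, C1, C5, C2 and C11 make up the six-membered ring of benzene, `c1ccccc1`, and C4 and C6 leave as the alkene `C=CC(C)(C)C`, which carries the tert-butyl group. The step drawn here, read from left to right, is a retro-Diels-Alder loss of an alkene from a bicyclooctadiene to an arene.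

Three things are open. What barrier does each level give for this saddle point? What reaction energy does each give? What shift lies between each level and the level of the geometry?

The saddle point and the minima on both sides were optimised at B3LYP-D3(BJ)/def2-SVP, and every other level here is a single point on those geometries. Throughout, energies are given in electronic energy at B3LYP-D3(BJ)/def2-SVP in the gas phase, unless something else is named, and a barrier is counted from the reactant at its lowest located minimum. For the optimised saddle point, the calculation gives a barrier of 29.0 kcal/mol in electronic energy above the reactant at its lowest located minimum at B3LYP-D3(BJ)/def2-SVP in the gas phase. The step as a whole carries a reaction energy of -8.4 kcal/mol in electronic energy between the separate, relaxed molecules of the two sides at B3LYP-D3(BJ)/def2-SVP in the gas phase.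

What does the first single point give on these structures? The saddle point stands at a barrier of 33.4 kcal/mol in electronic energy above the reactant at its lowest located minimum at M06-2X/6-311+G(d,p)//B3LYP-D3(BJ)/def2-SVP in the gas phase. The two sides of the step come with a reaction energy of -5.1 kcal/mol in electronic energy between the separate, relaxed molecules of the two sides at M06-2X/6-311+G(d,p)//B3LYP-D3(BJ)/def2-SVP in the gas phase. What is the shift? Going from B3LYP-D3(BJ)/def2-SVP to M06-2X/6-311+G(d,p)//B3LYP-D3(BJ)/def2-SVP, in electronic energy in the gas phase, raises the barrier, counted from the reactant at its lowest located minimum, by 4.4 kcal/mol.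

Two single points remain. The first of these assigns the step a barrier of 36.0 kcal/mol in electronic energy above the reactant at its lowest located minimum at ωB97X-D/def2-TZVP//B3LYP-D3(BJ)/def2-SVP in the gas phase. Its figure for the two sides is a reaction energy of -6.4 kcal/mol in electronic energy between the separate, relaxed molecules of the two sides at ωB97X-D/def2-TZVP//B3LYP-D3(BJ)/def2-SVP in the gas phase. Its shift can be stated in one line: going from B3LYP-D3(BJ)/def2-SVP to ωB97X-D/def2-TZVP//B3LYP-D3(BJ)/def2-SVP, in electronic energy in the gas phase, raises the barrier, counted from the reactant at its lowest located minimum, by 7.0 kcal/mol.

The last single point assigns the same saddle point a barrier of 36.2 kcal/mol in electronic energy above the reactant at its lowest located minimum at ωB97M-V/def2-TZVP//B3LYP-D3(BJ)/def2-SVP in the gas phase. For the two sides it has a reaction energy of -3.8 kcal/mol in electronic energy between the separate, relaxed molecules of the two sides at ωB97M-V/def2-TZVP//B3LYP-D3(BJ)/def2-SVP in the gas phase. And the shift of this last single point? Going from B3LYP-D3(BJ)/def2-SVP to ωB97M-V/def2-TZVP//B3LYP-D3(BJ)/def2-SVP, in electronic energy in the gas phase, raises the barrier, counted from the reactant at its lowest located minimum, by 7.3 kcal/mol.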